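Look at what you have at the reacting atoms in `C[O:2][C:6]#N.C/[CH:4]=[C:7](/C)N>>C[O:2][C@H:4](C)[C@:7](C)(N)[C:6]#N`: C6 carries O2 and a triple bond to nitrogen, O2 carries a methyl group, C7 carries an amino group and a methyl group, and C4, joined to C7 by a double bond, carries a hydrogen and a methyl group. A carbon-carbon bond forms, a carbon-oxygen bond forms, a carbon-oxygen bond breaks and a carbon-carbon double bond becomes a single bond: this pattern the step shares with the other members of its class, steps that start from two molecules, all from a public data set, all recomputed alike. Of a structure only the changing bonds, and which of them have an atom in common, decide on membership; 10 non-hydrogen atoms is the largest member's size. What are you looking at, then? The molecule on the left is methyl cyanate, a cyano group on the oxygen of a methoxy group. The molecule on the right is an enamine, and as drawn its two methyl groups stand trans across the double bond. Which bonds change? Between the two molecules, C6-C7 forms and O2-C4 forms, while O2-C6 breaks and C7-C4 drops to a single bond. At the saddle point, O2, C6, C7 and C4 make up a ring of four atoms. What is new in the product? C7 now bears the cyano group beside its amino and methyl groups, C4 bears the methoxy group beside its hydrogen and methyl group, and you will find both carbons drawn as stereocentres. Counted from the separated molecules: electronic energies, gas phase, geometries from B3LYP-D3(BJ)/def2-SVP throughout. This step's barrier is 53.5 kcal/mol at M06-2X/def2-TZVP and 49.7 kcal/mol at ωB97M-V/def2-TZVP: it moves by -3.8 kcal/mol. Eight of ten of the 179 steps of its class computed alike show a move between -4.1 kcal/mol and -1.7 kcal/mol, with a median of -2.8 kcal/mol: this step lies inside that span. The rule to carry over to a next step of this class computed alike: barrier at M06-2X/def2-TZVP plus the class's median gives the barrier at ωB97M-V/def2-TZVP, within 1.3 kcal/mol for eight of ten or more of the steps counted. Taken as it is, this step's barrier at M06-2X/def2-TZVP misses the one at ωB97M-V/def2-TZVP by 3.8 kcal/mol; once the median is added the distance is 1.0 kcal/mol (the sum: 50.7 kcal/mol): within the allowance. This step is itself among the 179 steps counted.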